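In `Cc1ccc([C@H:5]([CH:3]=[CH2:6])[O:9][C:2](C)=[NH:8])cc1>>Cc1ccc(/[CH:5]=[CH:3]\[CH2:6][NH:8][C:2](C)=[O:9])cc1`, C5 carries a hydrogen, an aryl ring with a para methyl group, the vinyl group of C3 and C6, and the oxygen O9. O9 links C5 to C2, and C2 bears a methyl group and is doubly bonded to N8, which holds one hydrogen. C6 is a methylene end. In the product, N8 is bonded to C6, and O9 is the carbonyl oxygen on C2. So N8-C6 forms and O9-C5 breaks; C2-O9 rises to a double bond and N8-C2 drops to a single bond, while C5-C3 rises to a double bond and C3-C6 drops to a single bond. As drawn, from left to right, this step is a [3,3]-sigmatropic rearrangement of an allylic imidate to an amide (the Overman type). At the transition state the reacting atoms form a ring of six atoms in a chair.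

From these structures one would expect the main cost to lie in loosening the cyclic array of six atoms. The forecaster reasoned that C5 would take on some cationic character as O9-C5 lengthened. The aryl ring with its para methyl group should stabilise that character and trim the barrier. The plain imine nitrogen should attack C6 readily, but the oxygen should leave less easily than from an imidate with a stronger withdrawing group. The forecaster reasoned that the cis geometry of the new alkene would cost energy and offset part of the aryl help. For the overall energy, the forecaster judged that the carbonyl and amide gained would be worth more than the imine and carbon-oxygen single bond given up. Conjugation of the new alkene with the aryl ring should add to that gain, though the cis geometry should twist it and recover less.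

Unless the sentence names something else, read every energy as electronic energy at ωB97M-V/def2-TZVP on geometries from B3LYP-D3(BJ)/def2-SVP in the gas phase and every barrier as measured from the reactant at its lowest located minimum. The climb to the saddle point comes out as a 38.7 kcal/mol barrier in electronic energy above the reactant at its lowest located minimum at ωB97M-V/def2-TZVP//B3LYP-D3(BJ)/def2-SVP in the gas phase. The blind forecast of 30.0 kcal/mol for the barrier in electronic energy above the reactant at its lowest located minimum at ωB97M-V/def2-TZVP//B3LYP-D3(BJ)/def2-SVP in the gas phase lies 8.7 kcal/mol under the calculated value.

The path itself starts from a minimum of its own at the reactant end. Counted from that point, the calculation gives a 28.3 kcal/mol barrier in electronic energy above the minimum at the reactant end of the path at ωB97M-V/def2-TZVP//B3LYP-D3(BJ)/def2-SVP in the gas phase.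

The same structures can also be scored with other functionals: level after level on the same structures (the saddle point and the minima on both sides, from B3LYP-D3(BJ)/def2-SVP), the barrier in electronic energy above the reactant at its lowest located minimum in the gas phase reads 32.8 kcal/mol at B3LYP-D3(BJ)/def2-SVP, 40.3 kcal/mol at M06-2X/def2-TZVP, 36.5 kcal/mol at PBE0-D3(BJ)/def2-SVP, 39.8 kcal/mol at ωB97X-D/def2-SVP and 38.7 kcal/mol at ωB97M-V/def2-TZVP. Against the level of the geometries, in electronic energy in the gas phase, the change from B3LYP-D3(BJ)/def2-SVP to M06-2X/def2-TZVP//B3LYP-D3(BJ)/def2-SVP raises the barrier, counted from the reactant at its lowest located minimum, by 7.5 kcal/mol. Also, in electronic energy in the gas phase, the change from B3LYP-D3(BJ)/def2-SVP to PBE0-D3(BJ)/def2-SVP//B3LYP-D3(BJ)/def2-SVP raises the barrier, counted from the reactant at its lowest located minimum, by 3.7 kcal/mol. Finally, in electronic energy in the gas phase, the change from B3LYP-D3(BJ)/def2-SVP to ωB97X-D/def2-SVP//B3LYP-D3(BJ)/def2-SVP raises the barrier, counted from the reactant at its lowest located minimum, by 7.0 kcal/mol.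

The step leads to the amide. The calculation gives a -18.7 kcal/mol reaction energy in electronic energy between the reactant and the product, each at its lowest located minimum at ωB97M-V/def2-TZVP//B3LYP-D3(BJ)/def2-SVP in the gas phase. The blind forecast of -17.0 kcal/mol for the reaction energy in electronic energy between the reactant and the product, each at its lowest located minimum at ωB97M-V/def2-TZVP//B3LYP-D3(BJ)/def2-SVP in the gas phase lies 1.7 kcal/mol over the calculated value and counts as a hit. The path itself has a -29.1 kcal/mol reaction energy in electronic energy between the minima at the two ends of the path at ωB97M-V/def2-TZVP//B3LYP-D3(BJ)/def2-SVP in the gas phase. The geometry's own level has a -32.4 kcal/mol reaction energy in electronic energy between the minima at the two ends of the path at B3LYP-D3(BJ)/def2-SVP in the gas phase.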